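What is the barrier of this step in two kinds of calculation on one set of geometries, and what allowance belongs on a next step of its class? In `COC(=O)c1ccc([C:2](=[CH2:5])[N-:6][N+:7]#[C:1]C)cc1>>COC(=O)c1ccc([C:2]2=[N:6][N:7]=[C:1](C)[CH2:5]2)cc1`, C2 carries a benzene ring whose para position holds the methyl ester group, and C1 carries a methyl group. C5 is the methylene end of the vinyl group: it bears two hydrogens and is bonded to C2 alone. N6 and N7 stand between C2 and C1, with a formal negative charge on N6 and a formal positive charge on N7. As drawn, from left to right, this step is a 1,5-electrocyclisation of an N-vinyl nitrile imine. The reactant `[CH2:5]=[C:2]([N-:6][N+:7]#[C:1]C)c1ccc(C(=O)OC)cc1` is an open chain of five atoms, C5, C2, N6, N7 and C1, with the aryl group on C2 and the methyl group on C1. As drawn, C5 is doubly bonded to C2, C2 singly to N6, N6 singly to N7, and N7 triply to C1. The two ends of the chain, C5 and C1, are the atoms that join: C1-C5 is the one new bond, and no bond breaks. In the same step C2-C5 drops to a single bond, N6-C2 rises to a double bond, and C1-N7 drops to a double bond. N6-N7 is drawn as a single bond on both sides. The product `COC(=O)c1ccc([C:2]2=[N:6][N:7]=[C:1](C)[CH2:5]2)cc1` holds a new five-membered ring of C1, C5, C2, N6 and N7 and bears no formal charges; C5 is now a ring methylene between C1 and C2. Gas phase, electronic energies, barriers from the reactant at its lowest located minimum; the geometries come from B3LYP-D3(BJ)/def2-SVP. -3.9 kcal/mol: by so much this step's barrier moves from M06-2X/def2-TZVP, 18.2 kcal/mol, to ωB97M-V/def2-TZVP, 14.3 kcal/mol. In its class, 100 steps computed alike, the same change comes to -4.1 kcal/mol in the median and to between -5.1 kcal/mol and -3.7 kcal/mol in eight of ten: this step lies inside that span. In eight of ten or more of these steps the class's median, added to the barrier at M06-2X/def2-TZVP, gave the barrier at ωB97M-V/def2-TZVP to within 1.0 kcal/mol: on a next step of the class computed alike allow for that much. For this step too the sum came within the allowance: 14.1 kcal/mol, 0.2 kcal/mol from its barrier at ωB97M-V/def2-TZVP; taken as it is, the barrier at M06-2X/def2-TZVP misses that at ωB97M-V/def2-TZVP by 3.9 kcal/mol; this step is itself among the 100 steps counted.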